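At the reactant end of the path, before any bond has started to change, there are two intact molecules, and the reaction as drawn takes them to one: `O=c1o[cH:8][c:9](C(F)(F)F)[cH:7][cH:1]1.CCOC(=O)[C:5]#[CH:3]>>CCOC(=O)[C:5]1=[CH:3][C@@H:8]2OC(=O)[C@H:1]1[CH:7]=[C:9]2C(F)(F)F`. The step drawn here, read from left to right, is a Diels-Alder reaction of a 2-pyrone with an alkyne.

The pyrone, `O=c1[cH:1][cH:7][c:9](C(F)(F)F)[cH:8]o1`, is a six-membered ring of five carbons and one oxygen. Going round from the ring oxygen, the atoms are C8, which bears a hydrogen; C9, which bears the trifluoromethyl group; C7, which bears a hydrogen; C1, which bears a hydrogen; and the carbonyl carbon, which closes the ring back to the oxygen. The alkyne, `[CH:3]#[C:5]C(=O)OCC`, has two carbons joined by a triple bond, C5-C3. C5 carries the ethyl ester group, and C3 carries a hydrogen.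

The ring carbons that take up the alkyne are C1 and C8. C1 stands next to the carbonyl carbon and C8 next to the ring oxygen. The trifluoromethyl group therefore sits one atom away from C8, on the neighbouring C9.

Two bonds form. C1-C5 joins the ring carbon beside the carbonyl group to the alkyne carbon that bears the ester group, and C8-C3 joins the ring carbon beside the oxygen to the alkyne carbon that bears the hydrogen. No bond breaks in the step as drawn. Written with localised bonds, the pyrone has double bonds at C1-C7 and C9-C8 and a single bond at C7-C9. In the product, C1-C7 drops to a single bond, C9-C8 drops to a single bond, and C7-C9 rises to a double bond. C5-C3, triple in the alkyne, stands as a double bond in the product.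

The product, `CCOC(=O)[C:5]1=[CH:3][C@@H:8]2OC(=O)[C@H:1]1[CH:7]=[C:9]2C(F)(F)F`, is bicyclic. C1 and C8 are its bridgeheads, each still with its hydrogen, and three bridges of two atoms connect them: C5 and C3, C7 and C9, and the carbonyl carbon with the ring oxygen. The ester group stays on C5, now bonded to C1, and the trifluoromethyl group stays on C9, now bonded to C8 and doubly bonded to C7.

How far have C1-C5 and C8-C3 come at the saddle point?

At B3LYP-D3(BJ)/def2-SVP in the gas phase: electronic energies, counted from the complex of the two partners; a bond's progress is the share made of its change in Wiberg bond order between the path's two ends. 24.4 kcal/mol up to the saddle point, -34.9 kcal/mol from end to end of the path. At the saddle point C1-C5 measures 2.43 Å (bond order 0.24) and C8-C3 measures 2.04 Å (bond order 0.42). The 157 steps of its class, computed alike, have a median of 33% for how far the two forming bonds have come at the saddle point, and eight of ten lie between 31% and 35%; here it is 34% on the mean: this step lies at the upper edge of that span, within a point of its end. Cut in two at their median reaction energy, -31.9 kcal/mol, these steps part so: the more downhill half has its saddle points at a median of 32%, the other half at 34%: in this class the bonds have come less far at the saddle points of the more downhill steps; this step is of the more downhill half. Over 154 classes computed alike the classes' saddle points lie at a median of 26% in the most downhill third of the classes, by their median reaction energies (-108.0 kcal/mol to -35.0 kcal/mol), of 39% in the middle third and of 51% in the third at the uphill end (-10.0 kcal/mol to +38.3 kcal/mol); this step's class, at -31.9 kcal/mol, stands in the middle third; for related steps textbooks know this direction, the more downhill the earlier the saddle point, as the Hammond postulate. A next step of this step's class has 2 points to allow for around the class's median: eight of ten or more of its steps keep within that; less far the more downhill that next step is.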